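`COc1nc(OC)[n:7]c2c([C@H]3C[C:2](=[O:8])[C@@H](C[OH:6])O3)csc12.[FeH2:5]<-1<-2(<-[P:9](C)(CC[NH:4]1CC[P:11]2(C)C)C)<-[C-]#[O+]`

H5a and H5b are the hydrides on Fe5, and the other neighbours of the metal come with the drawing.

`COc1nc(OC)[n:7]c2c([C@H]3C[C:2](=[O:8])[C@@H](C[OH:6])O3)csc12.[FeH2:5]<-1<-2(<-[P:9](C)(CC[NH:4]1CC[P:11]2(C)C)C)<-[C-]#[O+]>>COc1nc(OC)[n:7]c2c([C@H]3C[C@@H:2]([O-:8])[C@@H](C[OH:6])O3)csc12.[FeH+:5]<-1<-2(<-[C-]#[O+])<-[P:9](CC[NH:4]1CC[P:11]2(C)C)(C)C`

At the start Fe5 carries carbon monoxide and an amine pincer with two dimethylphosphino arms. An arrow in the drawing is a bond whose two electrons come from the ligand. The other partner is a ketone, with O8 on C2, which lies in a five-membered ring that also holds an oxygen. That ring bears a hydroxymethyl group, with H6 on its oxygen, and a fused ring system of sulfur and nitrogen that holds N7. At the start the two drawn molecules make up one complex. As drawn, the step is a hydride transfer from iron to a carbonyl carbon, which gives an ion pair. By the drawing, C2-H5a forms, and Fe5-H5a breaks. A neural network potential named OrbMol v2 supplied both energies and geometries. Now the forecast.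

The forecaster was given the drawing, the kind of step, the method and a note on the starting form, and no number. The forecaster started at the metal: H5a lay opposite the second hydride H5b, which left the Fe5-H5a bond weak and H5a strongly hydridic, and the electron-rich phosphine arms on P9 and P11 added to that push while their small methyl groups left the approach open. The carbon monoxide withdrew some density, the forecaster reasoned, yet it also helped the cationic iron left behind, which kept H5b and could take up a vacant site or an agostic-like contact. The forecaster judged C2 a rather good electrophile, a strained five-membered ring ketone with the ring oxygen nearby through the adjacent carbon, and mistakenly reasoned that going from planar to tetrahedral would relieve strain, though in a five-membered ring that change normally adds eclipsing strain. The amine proton H4 on N4 was taken to hydrogen-bond to O8, tightening as charge built there, while the hydroxyl proton H6 could donate to O8 or to the ring nitrogen N7, and the forecaster mistakenly held that either way the developing alkoxide was stabilised on two sides, which would be so only if H6 donated to O8. In the gas phase the ion pair seemed to lie uphill unless those contacts were strong, which pointed to a saddle point central to slightly late rather than very early. The starting minimum was probably already a hydrogen-bonded complex, and counting from that bound state the forecaster settled on a modest barrier.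

Now the calculation. OrbMol v2 aims to copy ωB97M-V/def2-TZVPD, and a small network taught at this level on like steps corrected its electronic energies. All three points were computed with paired spins, as a singlet. Counting starts at the starting minimum, with gas-phase electronic energy. The step takes a climb of 4.4 kcal/mol to the saddle point. The start is one located arrangement of the partners, in one conformer, which need not be the lowest. The guess for the barrier, 10.0 kcal/mol, lay 5.6 kcal/mol too high. Zero-point energy is left out of the electronic energies, and a hydrogen moves in this step. How far uphill did the ion pair land? The end minus the start comes to 0.8 kcal/mol, and the two count as level.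

Where does the moving hydrogen sit at the transition state? C2-H5a is 1.64 Å in the transition structure. The guess for C2-H5a at the saddle point, 1.58 Å, came out 0.06 Å too short. Fe5-H5a is 1.61 Å at the transition state. The guess of 1.67 Å for Fe5-H5a at the saddle came out 0.06 Å too long. Did the amine proton reach the oxygen? O8···H4 measures 1.91 Å at the saddle point. And which way did the hydroxyl proton go? In the reactant form the distance H6···N7 is 3.6 Å, at the transition state 2.3 Å, in the product form 2.3 Å. Does the hydrogen let go of the iron completely? At the end H5a still bridges to Fe5, a contact that is not drawn. What keeps the partners together at the end? At the end H4 is still on N4 and holds O8, and the two ions lie together as a pair. Bond lengths at the start and the end are left out, as too few were checked.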